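Begin at the reactant end of the path, where no bond has started to change, and take on trust only what the drawing itself says: `CC[C:2]#[N+:7][CH2-:8].CCC[C:1](C)=[CH2:9]>>CCC[C@@:1]1(C)[C:2](CC)=[N:7][CH2:8][CH2:9]1`.

The step drawn here, read from left to right, is a 1,3-dipolar cycloaddition of a nitrile ylide to an alkene.

Count the atoms on the left. One partner has a reacting core of three atoms: C2, which bears an ethyl group, N7, which has a positive formal charge, and the methylene carbon C8, which has a negative formal charge. The other partner is an alkene: C1 bears a methyl group and a propyl group, and C9 is a methylene end. Now the right side. C2 keeps its ethyl group, C1 keeps its methyl and propyl groups, and N7 and C8 carry no formal charge. Two bonds form, C2-C1 and C8-C9, while C1-C9 drops to a single bond and C2-N7 drops from a triple to a double bond. The two partners are joined in a five-membered ring.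

That much anyone can read off the drawing. Distances and energies are another matter, and the drawing holds neither. They need terms of their own. Unless the sentence names something else, read every energy as electronic energy at B3LYP-D3(BJ)/def2-SVP in the gas phase and every barrier as measured from the complex of the two partners. Charges are IAO charges and bond orders are Wiberg bond orders in the IAO basis.

How wide is the gap between C2 and C1, and between C8 and C9, at the start of the stretch in which the bonds change? 1% of the way along the stretch of the path in which the bonds change, the electronic energy at B3LYP-D3(BJ)/def2-SVP in the gas phase lies 6.7 kcal/mol above the complex of the two partners; C2-C1 measures 2.73 Å (bond order 0.05), C8-C9 measures 2.98 Å (0.05).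

The summit needs its own questions. Where along that stretch does the transition state lie? 37% of the stretch of the path in which the bonds change lies before the transition state. And how high is it? The calculation gives a barrier of 11.0 kcal/mol in electronic energy above the complex of the two partners at B3LYP-D3(BJ)/def2-SVP in the gas phase. Beside it stands a barrier of 12.9 kcal/mol in electronic energy above the complex of the two partners at ωB97M-V/def2-TZVP//B3LYP-D3(BJ)/def2-SVP in the gas phase. How far have the two forming bonds come at that saddle point? The two forming bonds have made 24% of their change in bond order at the transition state, on average: by that measure (under 40% early, over 60% late) it is early; where it lies on the way, in per cent of the stretch, is another measure. The path has a single stage.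

A sceptic also checks the other side of the summit. What do C2-C1 and C8-C9 measure over there? 98% of the way along the stretch of the path in which the bonds change, the electronic energy at B3LYP-D3(BJ)/def2-SVP in the gas phase lies 45.2 kcal/mol below the complex of the two partners; C2-C1 measures 1.78 Å (bond order 0.87), C8-C9 measures 1.60 Å (0.97). The point at 98% of that stretch is not the path's end: its energy stands 18.7 kcal/mol above the minimum at the product end of the path. The step as drawn comes to a reaction energy of -63.9 kcal/mol in electronic energy between the minima at the two ends of the path at B3LYP-D3(BJ)/def2-SVP in the gas phase. On the same geometries the more reliable ωB97M-V/def2-TZVP gives this step a reaction energy of -71.8 kcal/mol.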